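At the reactant end two molecules lie side by side, every bond still as drawn. One is the formamide `C[NH:4][CH:7]=O`, in which N4 carries a methyl group and the formyl carbon C7. The other is `C=[CH:2][NH:5]N`, in which N5 carries an amino group and the vinyl carbon C2. The products are `C=[CH:2][NH:4]C` and `N[NH:5][CH:7]=O`: the two nitrogen atoms have exchanged their carbon partners.

Which bonds does that exchange touch? N4-C2 forms and C7-N5 forms. N5-C2 breaks and N4-C7 breaks. The atoms N4, C2, N5 and C7 are the corners of all these bonds, so at the transition state the reacting atoms form a ring of four atoms.

Three things are open. Where on the path does the transition state lie? Do the four bonds change in one stage or in several? How high is the barrier?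

To follow the path, two conventions are needed. For the bonds, the bond orders are of Wiberg's kind, in the IAO basis and the charges are IAO charges. For the heights, energies are given in electronic energy at B3LYP-D3(BJ)/def2-SVP in the gas phase, unless something else is named, and a barrier is counted from the complex of the two partners.

Where do the four atoms stand at the start of the stretch? Look at the two contacts across the gap between the molecules, and at the two bonds inside them. In the calculation, 1% into the stretch of the path in which the bonds change, the electronic energy at B3LYP-D3(BJ)/def2-SVP in the gas phase stands at 17.3 kcal/mol above the complex of the two partners; N4-C2 is 2.52 Å long (bond order 0.02), C7-N5 is 2.24 Å long (0.11), N5-C2 is 1.39 Å long (1.11), N4-C7 is 1.37 Å long (1.18).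

What comes next is the middle of the stretch. There the thing to look at is the ring itself, all four edges side by side, the lengths against the bond orders. In the optimised path, 50% into that stretch the energy stands at 67.8 kcal/mol; N4-C2 is 1.67 Å long (bond order 0.69), C7-N5 is 1.62 Å long (0.71), N5-C2 is 1.68 Å long (0.66), N4-C7 is 1.63 Å long (0.70).

Where is the top of the path? The computed profile shows that the transition state lies at 49% of the stretch of the path in which the bonds change. There is a second way to place it, by the bonds themselves: judged by how far the bond changes have come, the transition state is central.

How do the two new bonds compare at that top? N4-C2 and C7-N5 are about equally far along at the transition state. And the two bonds that are given up? N4-C7 and N5-C2 are about equally far along at the transition state.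

Is there a pause anywhere between the reactant end and the product end? As to the form of the profile, the path runs in one stage.

Now the height. The top of the path corresponds to a barrier in electronic energy above the complex of the two partners at B3LYP-D3(BJ)/def2-SVP in the gas phase that comes to 67.9 kcal/mol. A single-point energy on the same geometries yields a barrier in electronic energy above the complex of the two partners at ωB97M-V/def2-TZVP//B3LYP-D3(BJ)/def2-SVP in the gas phase that comes to 67.5 kcal/mol.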